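Notes to self, the two reactions as drawn:

`C[c:3]1[n:2][n:11][cH:7][n:5][n:1]1.C[Si](C)(C)[C:8]#[CH:4]>>C[Si](C)(C)[C:8]1=[CH:4][C@@H:7]2[N:11]=[N:2][C@@:3]1(C)[N:1]=[N:5]2`

`C[c:3]1[n:2][n:11][cH:7][n:5][n:1]1.[CH:8]#[CH:4]>>C[C@@:3]12[N:2]=[N:11][C@@H:7]([N:5]=[N:1]1)[CH:4]=[CH:8]2`

Taken from left to right as drawn, each of the two reactions is a Diels-Alder reaction of an azine with an alkyne.

One group is swapped between the two: C8 carries a trimethylsilyl group in the trimethylsilyl member and a hydrogen in the hydrogen member. Left-hand side of each reaction: two separate molecules, a six-membered ring of four nitrogens and two carbons with a methyl group on one of the carbons, and an alkyne. Right-hand side: one bicyclic molecule. Two bonds are new there, in both members. C3-C8 forms between the ring carbon with the methyl group and the alkyne end C8. C7-C4 forms between the ring carbon with the hydrogen and the other alkyne end. As drawn, no bond is gone outright; the remaining changes are changes of order. C8-C4 drops to a double bond. C3-N1, C3-N2, N5-C7 and N11-C7 each drop to a single bond. N1-N5 and N2-N11 each rise to a double bond. The swapped group stands directly on C8 on both sides, on an atom whose bonds change: an alkyne end on the left, and on the right a carbon of the C8-C4 double bond, bonded to C3 through the new bond.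

Either member's reaction energy is a difference between the separate, relaxed molecules of the two sides: right-hand side less left-hand side; structures are not part of the comparison: reactants and products are those optimised at B3LYP-D3(BJ)/def2-SVP for both levels; which member has the lower, that is the more negative, reaction energy is said only for differences above 1.0 kcal/mol; gas phase and electronic energy are common to the four reaction energies.

The reaction energies at B3LYP-D3(BJ)/def2-SVP are -35.8 kcal/mol (the trimethylsilyl member) and -41.8 kcal/mol (the hydrogen member); the two differ by 6.0 kcal/mol, with the hydrogen member the lower.

At B3LYP-D3(BJ)/def2-TZVP, -30.1 kcal/mol is computed as the reaction energy of the trimethylsilyl member, -37.1 kcal/mol as that of the hydrogen member; the two differ by 7.0 kcal/mol, with the hydrogen member the lower.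

On paper, the hydrogen member's reaction forwards and the trimethylsilyl member's backwards add up to an exchange, whose energy is the hydrogen member's reaction energy less the trimethylsilyl member's.

As the level changes, the trimethylsilyl member's reaction energy shifts by +5.7 kcal/mol, the hydrogen member's by +4.7 kcal/mol; that takes the difference from -6.0 kcal/mol to -7.0 kcal/mol: a change of 1.0 kcal/mol.

The count for this class covers 100 pairs built from 84 reactions: one reaction energy shifts by 4.9 kcal/mol and a pair's difference by 0.6 kcal/mol (median sizes); in eight pairs out of ten the difference changes by 1.0 kcal/mol at most; for the 82 pairs that can be ranked at B3LYP-D3(BJ)/def2-SVP, the ranking at B3LYP-D3(BJ)/def2-TZVP is the same in 77, reversed in none and too close to call in 5; this pair was itself counted for the class.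

On a further pair from this class, no correction is applied: the difference at B3LYP-D3(BJ)/def2-SVP is taken over at B3LYP-D3(BJ)/def2-TZVP, and eight times out of ten that misses by 1.0 kcal/mol or less; of the 82 ranked pairs the ranking survives in 77; single reaction energies are shifted at least twice as much, 4.9 kcal/mol against 0.6 kcal/mol in the median; the accuracy of either level is not what these counts test.

For this pair the rule is off by 1.0 kcal/mol, a miss within the 1.0 kcal/mol that covers eight pairs in ten; at B3LYP-D3(BJ)/def2-SVP as at B3LYP-D3(BJ)/def2-TZVP, the lower reaction energy belongs to the hydrogen member.

How often such an estimate holds was counted on some computed cases of the class; for further cases it may hold less often.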